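Look at the groups first. In `C[c:8]1[cH:5][n:4][cH:7][n:3]1O>>C/[C:8]([CH:5]1[N:4]=[CH:7]1)=[N:3]\O` a methyl group sits on C8, a hydroxy group sits on N3, and these two atoms are neighbours in the ring. What is called its class here: steps of two public data sets, computed anew, whose bonds form, break and change in order between the same elements and in the same pattern as this one's.

What are you looking at on the left? A neutral imidazole ring of five atoms, running N3, C8, C5, N4, C7 and back to N3. Two of these atoms are nitrogen: N3 carries the hydroxy group, and N4 carries nothing beyond its two ring bonds. C5 and C7 each carry one hydrogen. C8 carries the methyl group and has no hydrogen. Notice that C5 and C7 are not bonded to each other as drawn; they are linked through N4.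

Which bonds must change? Read the labels across the arrow. The N3-C7 bond breaks, and the five-membered ring opens there. A new bond forms between C7 and C5. Write the ring with localised double bonds and you find one between C8 and C5: C8-C5 drops to a single bond. N3-C8 rises to a double bond. And the hydrogens? Each stays on its carbon, and the methyl and hydroxy groups stay on C8 and N3.

What is new on the right? A three-membered ring of C5, N4 and C7, an azirine, with its double bond between C7 and N4. C5 now bears C8 as a substituent outside this ring, and C8 and N3 form an oxime.

Geometries from B3LYP-D3(BJ)/def2-SVP; on them electronic energies in the gas phase, barriers from the minimum at the reactant end of the path. 0.0 kcal/mol: by so much this step's barrier moves from B3LYP/def2-SVP, 99.1 kcal/mol, to B3LYP-D3(BJ)/def2-SVP, 99.1 kcal/mol. For that change the class's median is +0.2 kcal/mol over 52 steps computed alike; eight of ten lie between -0.2 kcal/mol and +0.5 kcal/mol; this step lies inside that span. A small median move, +0.2 kcal/mol: what counts on a next step of this class computed alike is the allowance, 0.4 kcal/mol around the barrier at B3LYP/def2-SVP with the median added: it held in eight of ten or more of these steps. This step's own sum, 99.3 kcal/mol, misses its barrier at B3LYP-D3(BJ)/def2-SVP by 0.2 kcal/mol: within the allowance; with nothing added the two barriers lie 0.0 kcal/mol apart; this step is one of the 52 steps counted.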